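Let us put on the board what we have: `c12c([n:4]cnc1)n([C@H]1O[C@@H]([C@H]([C@H]1O)O)CO)nc2.[CH2:8](C=C)[Br:5]>>n1cc2c([n+:4]([CH2:8]C=C)cnc2)n1[C@@H]1[C@H](O)[C@@H]([C@@H](CO)O1)O.[Br-:5]`. We read the left side. N4 is a ring nitrogen with two ring neighbours: a carbon bearing hydrogen, and a fusion carbon that is bonded to the nitrogen carrying the sugar ring. C8 is a methylene carbon with Br5 on one side and the carbon-carbon double bond on the other. Now the right side: N4 bears a formal positive charge, C8 sits on it, and Br5 stands alone as bromide. So N4-C8 forms and C8-Br5 breaks. What happens here is a displacement of halide from an alkyl halide by a pyridine-type ring nitrogen. How high is the saddle point between these two sides? And when we say "the barrier", which kind of energy do we mean, and from which zero do we count?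

We need a convention: numbers mean gas-phase electronic energy, measured from the isolated molecules, unless noted. The neural network potential OrbMol v2 produced energies and coordinates. On that footing the computation gives a 29.2 kcal/mol barrier, in electronic energy, above the separate molecules. A single starting conformer lies behind the barrier.

Now we leave bare electronic energy and go on to the kind of energy that carries the vibrations. Low modes after Grimme means that each vibration's entropy lies between that of a harmonic oscillator and that of a free rotor, the softer the vibration the closer to the rotor, while zero-point energy and enthalpy stay harmonic. With that treatment we write down a 43.9 kcal/mol barrier, in free energy (Grimme's treatment of low modes, 1 atm and 298 K), above the separated molecules. Free energy in place of electronic energy lifts the barrier from the separated molecules by 14.7 kcal/mol.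

From where do we count, though? For two partners there are two zeros on offer. The other zero gives us a 35.6 kcal/mol barrier, in electronic energy, above the complex of the two partners. Counting from the partners' complex instead of the isolated molecules puts 6.4 kcal/mol on the electronic barrier. Its companion on our board is a 37.7 kcal/mol barrier, in free energy, above the complex of both partners. The potential stands in for ωB97M-V in def2-TZVPD.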